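`[CoH:4]<-1(<-[C-]#[O+])(<-[CH2:5]=[CH:3]1Cn1ccc(c1)N1C(O[C@@H](COC)C1)=O)(<-[C-]#[O+])<-[P:2](c1ccccc1)(C)C`

Both sides of the step carry the same pyrrole ring, tied through its nitrogen and a methylene group to C3, and on that ring the same five-membered oxazolidinone with its methoxymethyl group. The stereocentre in that ring stays as it is, and we set all of this aside and turn to the metal end. Here is the step: `[CoH:4]<-1(<-[C-]#[O+])(<-[CH2:5]=[CH:3]1Cn1ccc(c1)N1C(O[C@@H](COC)C1)=O)(<-[C-]#[O+])<-[P:2](c1ccccc1)(C)C>>[Co:4](<-[C-]#[O+])([CH2:5][CH2:3]Cn1cc(cc1)N1C(O[C@H](C1)COC)=O)(<-[P:2](C)(C)c1ccccc1)<-[C-]#[O+]`. In kind, the step is an insertion of an alkene into a cobalt-hydrogen bond that gives the linear alkyl. The ligands on Co4 at the start include dimethylphenylphosphine and two carbon monoxide ligands, and the metal also holds H4 and the alkene through C3 and C5. Behind the geometries and energies stands a neural network potential, OrbMol v2; OrbMol v2 was fitted to ωB97M-V/def2-TZVPD, and a small network taught at that level on like steps corrected geometries and energies alike. We watch H4, C3 and Co4. C3-H4 forms, and Co4-H4 and Co4-C3 pass into an agostic contact.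

What does the drawing leave open? First, does the metal keep any hold on the alkyl chain at the end of the step? Though it is not drawn, at the end H4 and C3 are still held by Co4, an agostic contact. How does the alkene lie against the Co4-H4 bond on the way up? At the start the alkene lies across the line from Co4 to H4, and at the saddle point it is still partly turned. Where does the phosphine stand relative to H4? On Co4, P2 starts opposite H4, and at the end it stands beside H4. How many ways of placing the ligands do we have in hand? One arrangement of the ligands was computed. Which spin state do we assign to the complex? All three points were calculated as singlets. Do the pyrrole ring and the oxazolidinone enter the picture? No other reactive group of the molecule was tried.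

Now we walk through the shape, beginning with the atoms on the metal. In the starting form Co4-H4 is 1.46 Å, at the top of the barrier 1.49 Å, in the final form 1.78 Å, and in the starting form Co4-C3 is 2.07 Å, at the top of the barrier 2.09 Å, in the final form 2.23 Å. We write the new bond and its angle next to each other on the board. C3-H4 is 1.62 Å at the top of the barrier and 1.16 Å in the final form, and at the top of the barrier the angle Co4-H4-C3 comes to 84°. Then we turn to the carbon end of the old alkene. C3-C5 runs from 1.40 Å through 1.41 Å at the top of the barrier to 1.50 Å, and at the top of the barrier Co4-C5 is 2.04 Å, in the final form 1.96 Å. The angle C5-Co4-H4 is 86° at the top of the barrier, and Co4-P2 passes from 2.25 Å in the starting form to 2.17 Å at the top of the barrier and to 2.18 Å in the final form.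

Last come the energies. Barriers are counted from the first minimum, as gas-phase electronic energy. The step climbs to a saddle point 8.8 kcal/mol above the start. One initial conformer underlies the barrier. The end lies at 0.6 kcal/mol against the start, which counts as level. Zero-point energy is missing from the electronic energies, and a hydrogen moves in this step. Which carbon ends on cobalt was set by the drawing and not found by the calculation.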